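Which bonds have to be made and broken in `CC[S@@H+:7][Si-:2](c1cccnc1)c1cccnc1>>CC[S:7][SiH:2](c1cccnc1)c1cccnc1`? Si2-H7 forms and S7-H7 breaks.

As drawn, from left to right, this step is a shift of a hydrogen from sulfur to silicon in the Lewis adduct of a silylene with a single thiol molecule, the second half of the insertion into the S-H bond, computed in the gas phase.

What sits at S7 in the reactant, `CC[SH+:7][Si-:2](c1cccnc1)c1cccnc1`? S7 bears the ethyl group, H7 and Si2, and it carries a formal positive charge. The ethyl group is joined to S7 through its methylene carbon. These three partners differ, and the labelled drawing fixes the configuration at S7.

What sits at Si2? Si2 bears S7 and two pyridine rings, and it carries a formal negative charge. Each ring is joined to Si2 through a carbon atom, and the ring nitrogen stands next but one to that carbon. The two rings are alike as drawn. The two formal charges cancel, and the adduct as a whole is neutral.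

Where do the old and the new partner of H7 stand in the drawing? S7 and Si2 are neighbours, joined by a single bond, and H7 passes between these two atoms.

What is new in the product, `CC[S:7][SiH:2](c1cccnc1)c1cccnc1`? The new bond is Si2-H7. Si2 now bears the former H7 beside S7 and the pyridine rings, and its formal charge is gone. S7 now bears the ethyl group and Si2, and its formal charge is gone too.

On geometries from B3LYP-D3(BJ)/def2-SVP throughout: electronic energies in the gas phase, with barriers from the reactant at its lowest located minimum. From M06-2X/def2-TZVP to ωB97M-V/def2-TZVP this step's barrier goes from 17.0 kcal/mol to 17.2 kcal/mol: by +0.2 kcal/mol. In its class the 141 steps computed alike have a median move of +1.0 kcal/mol; between +0.7 kcal/mol and +1.3 kcal/mol fall eight of ten moves: this step lies under the lower end of that span. Take what M06-2X/def2-TZVP gives for the barrier of a next step computed alike, add the class's median, and the result estimates the ωB97M-V/def2-TZVP barrier within an allowance of 0.3 kcal/mol: it held in eight of ten or more of these steps. Left as it stands, this step's 17.0 kcal/mol at M06-2X/def2-TZVP lies 0.2 kcal/mol from its barrier at ωB97M-V/def2-TZVP; the sum with the median is 18.0 kcal/mol, 0.8 kcal/mol the distance left: outside the allowance; for this one step adding the median widens the miss. This step belongs to the 141 steps counted.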